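Bonds to make and break, labels as in `CC[N:4](C)[O:7][C:5](C)(C)C>>CC[N+:4](C)([O-:7])[C:5](C)(C)C`: C5-N4 forms and C5-O7 breaks. What changes in this step is this: a carbon-nitrogen bond forms and a carbon-oxygen bond breaks; the class of this step holds steps that start from one molecule, taken from two public data sets and computed anew, that share one pattern of such changes with it. The sorting looks at the changing bonds and at which of them share an atom, at nothing beyond in the molecule; the members hold up to 10 non-hydrogen atoms.

The reactant is one neutral open-chain molecule with no ring in it, and at its heart a nitrogen is joined straight to an oxygen. N4 carries no formal charge and is joined to an ethyl group through its methylene carbon, to a methyl group, and to O7. O7 is joined to N4 and to C5, and also carries no formal charge. C5 is the quaternary carbon of a tert-butyl group, with three methyl groups and O7 as its four substituents. O7 links N4 and C5 in the drawing, and the bond that forms and the bond that breaks share C5. The product is an amine oxide, again open-chain, with the tert-butyl group on nitrogen. New in it is the bond C5-N4: N4 now bears three carbon substituents and O7 and carries a formal plus charge, O7 is bonded to N4 alone and carries a formal minus charge, and C5 has N4 as its fourth substituent.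

Electronic energies in the gas phase, barriers from the minimum at the reactant end of the path; both levels on geometries from B3LYP-D3(BJ)/def2-SVP. 73.1 kcal/mol at B3LYP-D3(BJ)/def2-SVP, 74.0 kcal/mol at ωB97M-V/def2-TZVP: this step's barrier moves by +0.9 kcal/mol between the two. The class's own record, 120 steps computed alike: a median move of -0.6 kcal/mol, eight of ten from -2.1 kcal/mol to +3.6 kcal/mol: this step lies inside that span. The class's median move, -0.6 kcal/mol, is smaller than the allowance, so it is the allowance that counts; the barrier at ωB97M-V/def2-TZVP of a next step computed alike is estimated by its barrier at B3LYP-D3(BJ)/def2-SVP with the class's median added, give or take 4.2 kcal/mol: of the steps counted, eight of ten or more bear that out. Taken as it is, this step's barrier at B3LYP-D3(BJ)/def2-SVP misses the one at ωB97M-V/def2-TZVP by 0.9 kcal/mol; once the median is added the distance is 1.5 kcal/mol (the sum: 72.5 kcal/mol): within the allowance; for this one step adding the median widens the miss. This step belongs to the 120 steps counted.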